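`[CH2:2]=[O+:7][O-:8].CC(=O)N[C:6](C)=[CH2:4]`

Let us start with what is on the board. C6 carries a methyl group and the nitrogen of an acetyl amide, and it is double-bonded to the methylene end C4. In the other partner, the methylene end C2 is double-bonded to O7, which bears the formal positive charge, and O7 is joined to O8, which bears the formal negative charge. We write the reaction as drawn: `[CH2:2]=[O+:7][O-:8].CC(=O)N[C:6](C)=[CH2:4]>>CC(=O)N[C@@:6]1(C)[O:8][O:7][CH2:2][CH2:4]1`.

The step drawn here, read from left to right, is a 1,3-dipolar cycloaddition of a carbonyl oxide to an alkene.

The new bonds are C2-C4 and O8-C6, while C2-O7 and C4-C6 each drop to a single bond. The product is drawn with a five-membered ring that holds two adjacent oxygens.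

What should we look for? The forecaster reasoned that a high-energy carbonyl oxide should add to an alkene almost without activation. It reasoned that the nitrogen on the alkene should ease the addition further because the frontier-orbital gap would be narrow. The forecaster expected the tertiary carbon C6 to hinder the approach somewhat, so a barrier above the complex should remain. The forecaster reasoned that two new sigma bonds should replace a carbon-oxygen pi bond and a carbon-carbon pi bond. It expected the loss of the dipole's instability to make the reaction strongly exothermic.

Before we write a number, we fix our terms: barriers are counted from the complex of the two partners; unless something else is named they are given in electronic energy, in the gas phase, at ωB97M-V/def2-TZVP//B3LYP-D3(BJ)/def2-SVP. The calculation finds a barrier in electronic energy above the complex of the two partners at ωB97M-V/def2-TZVP//B3LYP-D3(BJ)/def2-SVP in the gas phase that comes to 2.3 kcal/mol. On the height of that climb: the blind forecast of 5.0 kcal/mol for the barrier in electronic energy above the complex of the two partners at ωB97M-V/def2-TZVP//B3LYP-D3(BJ)/def2-SVP in the gas phase came out 2.7 kcal/mol too high.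

Now we walk through the kinds of energy. We begin with a barrier in electronic energy with zero-point energy above the complex of the two partners at ωB97M-V/def2-TZVP//B3LYP-D3(BJ)/def2-SVP in the gas phase that comes to 2.5 kcal/mol. Then comes a barrier in enthalpy above the complex of the two partners at ωB97M-V/def2-TZVP//B3LYP-D3(BJ)/def2-SVP in the gas phase that comes to 1.8 kcal/mol. The quantity that enters the rate constant is the height of the saddle point over its starting minimum. On the board goes a barrier in free energy (harmonic, 1 atm) above the complex of the two partners at ωB97M-V/def2-TZVP//B3LYP-D3(BJ)/def2-SVP in the gas phase that comes to 3.6 kcal/mol. Beside it we write a barrier in free energy (low modes after Grimme, 1 atm) above the complex of the two partners at ωB97M-V/def2-TZVP//B3LYP-D3(BJ)/def2-SVP in the gas phase that comes to 3.3 kcal/mol. The standard state closes this walk, with a barrier in free energy (harmonic, 1 M) above the complex of the two partners at ωB97M-V/def2-TZVP//B3LYP-D3(BJ)/def2-SVP in the gas phase that comes to 3.6 kcal/mol and a barrier in free energy (low modes after Grimme, 1 M) above the complex of the two partners at ωB97M-V/def2-TZVP//B3LYP-D3(BJ)/def2-SVP in the gas phase that comes to 3.3 kcal/mol.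

Next we keep the structures and vary the method. With the saddle point and the minima on both sides kept as optimised at B3LYP-D3(BJ)/def2-SVP, the barrier in electronic energy above the complex of the two partners in the gas phase comes to 1.7 kcal/mol at B3LYP-D3(BJ)/def2-SVP, 1.6 kcal/mol at B3LYP-D3(BJ)/6-31G(d), 2.5 kcal/mol at M06-2X/6-311+G(d,p), 1.0 kcal/mol at PBE0-D3(BJ)/def2-SVP and 2.3 kcal/mol at ωB97M-V/def2-TZVP. Taking the methods in turn, in electronic energy in the gas phase, the change from B3LYP-D3(BJ)/def2-SVP to B3LYP-D3(BJ)/6-31G(d)//B3LYP-D3(BJ)/def2-SVP moves the barrier, counted from the complex of the two partners, by 0.1 kcal/mol, which counts as about the same; in electronic energy in the gas phase, the change from B3LYP-D3(BJ)/def2-SVP to M06-2X/6-311+G(d,p)//B3LYP-D3(BJ)/def2-SVP moves the barrier, counted from the complex of the two partners, by 0.8 kcal/mol, which counts as about the same. We add that in electronic energy in the gas phase, the change from B3LYP-D3(BJ)/def2-SVP to PBE0-D3(BJ)/def2-SVP//B3LYP-D3(BJ)/def2-SVP moves the barrier, counted from the complex of the two partners, by 0.7 kcal/mol, which counts as about the same.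

Last, we surround the partners with continuum media. First, going from the gas phase to a conductor-like polarizable continuum model of acetonitrile at B3LYP-D3(BJ)/def2-SVP, in electronic energy, moves the barrier, counted from the complex of the two partners, by 0.6 kcal/mol, which counts as about the same, and going from the gas phase to the SMD (solvation model based on density) continuum model of acetonitrile at B3LYP-D3(BJ)/def2-SVP, in electronic energy, moves the barrier, counted from the complex of the two partners, by 0.5 kcal/mol, which counts as about the same. Then going from the gas phase to a conductor-like polarizable continuum model of toluene at B3LYP-D3(BJ)/def2-SVP, in electronic energy, moves the barrier, counted from the complex of the two partners, by 0.3 kcal/mol, which counts as about the same, and going from the gas phase to the SMD (solvation model based on density) continuum model of toluene at B3LYP-D3(BJ)/def2-SVP, in electronic energy, moves the barrier, counted from the complex of the two partners, by 0.4 kcal/mol, which counts as about the same.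

Where does the step lead? The calculation has a -55.9 kcal/mol reaction energy in electronic energy between the minima at the two ends of the path at B3LYP-D3(BJ)/def2-SVP in the gas phase. Beside it stands a -61.8 kcal/mol reaction energy in electronic energy between the minima at the two ends of the path at ωB97M-V/def2-TZVP//B3LYP-D3(BJ)/def2-SVP in the gas phase. The blind forecast of -54.0 kcal/mol for the reaction energy in electronic energy between the minima at the two ends of the path at ωB97M-V/def2-TZVP//B3LYP-D3(BJ)/def2-SVP in the gas phase came out 7.8 kcal/mol too high.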